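Which bonds have to be made and broken in `Cl[C:2]1=[CH:7][CH:5]=[CH:9][CH2:1][CH2:4]1.C[C:6]#[C:8]C>>Cl[c:2]1[cH:7][cH:5][cH:9][cH:1][cH:4]1.C/[CH:6]=[CH:8]\C`?

The step drawn here, read from left to right, is a transfer of two hydrogens from a cyclohexadiene to an alkyne, drawn as one step.

The new bonds are H1-C6 and H4-C8, and the bonds that are gone are H1-C1 and C4-H4. H1 passes from C1 to C6, and H4 passes from C4 to C8. Two molecules stand on the left. One is a chlorocyclohexadiene, a six-membered carbon ring in which C2 carries the chlorine and C2-C7 and C5-C9 are drawn double. C1 and C4 are neighbouring methylene carbons of that ring, with C4 joined to C2 and C1 joined to C9. The other molecule is a four-carbon alkyne: C6 and C8 share a triple bond, and each carries a methyl group. Two molecules stand on the right as well. One is chlorobenzene, where C1 and C4 each bear one hydrogen. Its ring bonds C1-C4, C1-C9, C4-C2 and C7-C5, drawn single on the left, have gained double-bond character, and C2-C7 and C5-C9 are now bonds of the benzene ring. The other is a four-carbon alkene: C6-C8 is a double bond, C6 and C8 each bear one hydrogen, and the two methyl groups stand cis.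

The comparison is of electronic energies in the gas phase; by reaction energy is meant the difference between the separate, relaxed molecules of the two sides; one set of geometries, optimised at B3LYP-D3(BJ)/def2-SVP, serves both levels. This step's reaction energy reads -41.3 kcal/mol at M06-2X/def2-TZVP and -42.4 kcal/mol at ωB97M-V/def2-TZVP, a shift of -1.1 kcal/mol. Among the 46 steps counted for this class, the median shift is -0.8 kcal/mol and eight of ten fall between -1.2 kcal/mol and -0.2 kcal/mol; among those counted, this step lies inside that span. For a further step of this class, take 0.8 kcal/mol off its reaction energy at M06-2X/def2-TZVP to estimate the one at ωB97M-V/def2-TZVP, give or take 0.6 kcal/mol (how far that span reaches from its median); that margin is on the change of level alone; a margin of more than half the median (0.6 kcal/mol on 0.8 kcal/mol) leaves the sign of the shift settled in eight cases of ten and its size open between -1.2 kcal/mol and -0.2 kcal/mol: what carries over is which way, not how far. Applied to this step, the rule turns -41.3 kcal/mol into -42.1 kcal/mol (less 0.8 kcal/mol); at ωB97M-V/def2-TZVP the calculation gives -42.4 kcal/mol; the difference, 0.3 kcal/mol, is inside the margin; without the median shift the two values lie 1.1 kcal/mol apart.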